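Student: If a paper quotes one barrier for this rearrangement, how high is that barrier at the other levels?

Tutor: Start with the molecule as drawn, `FC(F)[C@@H:5]([O:1][CH:7]=[CH2:8])[CH:6]=[CH2:3]`. C5 is a stereocentre that carries four different things: a difluoromethyl group, a hydrogen, the oxygen O1 and the vinyl group made of C6 and C3. O1 in turn carries a second vinyl group, C7 and C8. So O1 links two alkene arms, and the two methylene ends C3 and C8 are the far ends of a chain of six atoms.

Now look at the product, `FC(F)/[CH:5]=[CH:6]\[CH2:3][CH2:8][CH:7]=[O:1]`. C8-C3 forms, and O1-C5 breaks. C7-O1 rises to a double bond, which gives the aldehyde, and C5-C6 rises to a double bond next to the difluoromethyl group. C8-C7 drops to a single bond, and so does C6-C3. At the saddle point the reacting atoms form a ring of six atoms with a chair shape.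

The saddle point and the minima on both sides were optimised at B3LYP-D3(BJ)/def2-SVP, and every other level is a single point on those structures. What is open, then? How high is the barrier at each level? What does the dispersion term do to it? By how much does each of the other levels differ from the geometry's own?

A word on conventions comes before any energy: what follows is electronic energy at B3LYP-D3(BJ)/def2-SVP in the gas phase wherever nothing else is named, with each barrier counted from the reactant at its lowest located minimum.

For the climb from the vinyl ether to the chair, with the saddle point and the minima on both sides kept as optimised at B3LYP-D3(BJ)/def2-SVP, the barrier in electronic energy above the reactant at its lowest located minimum in the gas phase comes to 25.7 kcal/mol at B3LYP-D3(BJ)/def2-SVP, 28.3 kcal/mol at B3LYP/def2-SVP, 25.9 kcal/mol at B3LYP-D3(BJ)/def2-TZVP, 31.9 kcal/mol at M06-2X/6-311+G(d,p), 31.1 kcal/mol at M06-2X/6-31G(d) and 28.5 kcal/mol at PBE0-D3(BJ)/def2-TZVP.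

The reaction energies get their own place. Optimisation of both sides yields a reaction energy in electronic energy between the separate, relaxed molecules of the two sides at B3LYP-D3(BJ)/def2-SVP in the gas phase that comes to -19.7 kcal/mol. With the triple-zeta basis the aldehyde side shows a reaction energy in electronic energy between the separate, relaxed molecules of the two sides at B3LYP-D3(BJ)/def2-TZVP//B3LYP-D3(BJ)/def2-SVP in the gas phase that comes to -18.6 kcal/mol.

As for the dispersion term, at B3LYP-D3(BJ)/def2-SVP, in electronic energy, the D3(BJ) dispersion term lowers the barrier, counted from the reactant at its lowest located minimum, by 2.6 kcal/mol.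

Now the shifts against the geometry's own level, taken in the order of the names. With the other basis set, going from B3LYP-D3(BJ)/def2-SVP to B3LYP-D3(BJ)/def2-TZVP//B3LYP-D3(BJ)/def2-SVP, in electronic energy in the gas phase, moves the barrier, counted from the reactant at its lowest located minimum, by 0.2 kcal/mol, which counts as about the same. Next, going from B3LYP-D3(BJ)/def2-SVP to M06-2X/6-311+G(d,p)//B3LYP-D3(BJ)/def2-SVP, in electronic energy in the gas phase, raises the barrier, counted from the reactant at its lowest located minimum, by 6.2 kcal/mol. With its second basis set, going from B3LYP-D3(BJ)/def2-SVP to M06-2X/6-31G(d)//B3LYP-D3(BJ)/def2-SVP, in electronic energy in the gas phase, raises the barrier, counted from the reactant at its lowest located minimum, by 5.4 kcal/mol. Finally, going from B3LYP-D3(BJ)/def2-SVP to PBE0-D3(BJ)/def2-TZVP//B3LYP-D3(BJ)/def2-SVP, in electronic energy in the gas phase, raises the barrier, counted from the reactant at its lowest located minimum, by 2.8 kcal/mol.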